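`N#CC[N:7]=[N+:9]=[N-:8].CC/[CH:5]=[CH:6]\C`

Note to self on the azide plus alkene step. Bonds to make: N7-C6 forms and N8-C5 forms. Nothing is marked as breaking outright. The full labelled reaction is `N#CC[N:7]=[N+:9]=[N-:8].CC/[CH:5]=[CH:6]\C>>CC[C@H:5]1[N:8]=[N:9][N:7](CC#N)[C@H:6]1C`.

Reading the structures. The azide `N#CC[N:7]=[N+:9]=[N-:8]` has N7 carrying the cyanomethyl group, N9 as the central nitrogen with the formal positive charge, and N8 as the terminal nitrogen with the formal negative charge. The alkene `CC/[CH:5]=[CH:6]\C` is the cis isomer, with the ethyl group on C5 and the methyl group on C6. In the product `CC[C@H:5]1[N:8]=[N:9][N:7](CC#N)[C@H:6]1C`, C6-C5 drops to a single bond and N7-N9 drops to a single bond, while N9 and N8 are drawn with a double bond between them and the formal charges are gone. The substituted nitrogen ends up next to the methyl-bearing carbon, the terminal nitrogen next to the ethyl-bearing carbon. The product ring as drawn has five members, three nitrogens and two carbons. At the saddle point the reacting atoms form a ring of five atoms.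

Bookkeeping on method: the saddle point and the minima on both sides were optimised at B3LYP-D3(BJ)/def2-SVP, and the other two levels are single points on those structures. Convention for everything below: unless something else is named, an energy here is an electronic energy at B3LYP-D3(BJ)/def2-SVP in the gas phase, and a barrier is counted from the separated molecules.

Questions I want answered for later. What does keeping the same functional name and going to the triple-zeta basis do to the barrier of this step? What does going to the other triple-zeta level do? How high is the barrier at each of the three?

Shifts, taken in that order. For this cycloaddition, in electronic energy in the gas phase, the change from B3LYP-D3(BJ)/def2-SVP to B3LYP-D3(BJ)/def2-TZVP//B3LYP-D3(BJ)/def2-SVP raises the barrier, counted from the separated molecules, by 4.0 kcal/mol. For the same saddle point, in electronic energy in the gas phase, the change from B3LYP-D3(BJ)/def2-SVP to ωB97X-D/def2-TZVP//B3LYP-D3(BJ)/def2-SVP raises the barrier, counted from the separated molecules, by 8.4 kcal/mol.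

Now the barriers themselves: keeping the structures of the saddle point and of the minima on both sides as B3LYP-D3(BJ)/def2-SVP gave them, the barrier in electronic energy above the separated molecules in the gas phase is 11.4 kcal/mol at B3LYP-D3(BJ)/def2-SVP, 15.4 kcal/mol at B3LYP-D3(BJ)/def2-TZVP and 19.8 kcal/mol at ωB97X-D/def2-TZVP.

Reaction energies get their own paragraph, same order of levels. At the geometry's own level the calculation has a reaction energy in electronic energy between the separate, relaxed molecules of the two sides at B3LYP-D3(BJ)/def2-SVP in the gas phase that comes to -32.6 kcal/mol. Next in line stands a reaction energy in electronic energy between the separate, relaxed molecules of the two sides at B3LYP-D3(BJ)/def2-TZVP//B3LYP-D3(BJ)/def2-SVP in the gas phase that comes to -25.8 kcal/mol. The third entry for the ring closure is a reaction energy in electronic energy between the separate, relaxed molecules of the two sides at ωB97X-D/def2-TZVP//B3LYP-D3(BJ)/def2-SVP in the gas phase that comes to -33.2 kcal/mol.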